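`[CH2:1]=[N+:5]=[N-:3].CC(C)(C)O[CH:9]=[C:7](C)C>>CC(C)(C)O[C@H:9]1[N:3]=[N:5][CH2:1][C:7]1(C)C`

`[CH2:1]=[N+:5]=[N-:3].COC(OC)[CH:9]=[C:7](C)C>>COC(OC)[C@H:9]1[N:3]=[N:5][CH2:1][C:7]1(C)C`

As drawn, from left to right, either reaction is a 1,3-dipolar cycloaddition of a diazo compound to an alkene.

The single change between the two structures is the group on C9: a tert-butoxy group in the tert-butoxy member, joined to C9 through its oxygen, and a dimethoxymethyl group in the dimethoxymethyl member, joined to C9 through a carbon that bears two methoxy groups and one hydrogen. Diazomethane is the same in both reactions, a chain of the methylene carbon C1, the central nitrogen N5 with a formal positive charge and the terminal nitrogen N3 with a formal negative charge. Each alkene has its double bond between C7, which bears two methyl groups, and C9, which bears one hydrogen beside the varied group. In both reactions two bonds form, C1-C7 and N3-C9, and no atoms bonded in the reactants come apart. C1-N5 drops to a single bond, and C7-C9 drops to a single bond. The varied group thus stands directly on a reacting atom, one that receives a new bond to nitrogen. Each product is a pyrazoline, a five-membered ring of C1, C7, C9, N3 and N5 with a double bond between the two nitrogens; C7 keeps its two methyl groups, and C9 carries the varied group and one hydrogen, drawn with one configuration.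

The two barriers have the same kind of zero: the separated molecules; each structure is optimised at B3LYP-D3(BJ)/def2-SVP, and the harmonic frequencies are computed on it at the same level; at 1.0 kcal/mol or less a gap counts as too close to call; all barriers here come from one level, B3LYP-D3(BJ)/def2-SVP, in the gas phase; a free energy here means 298.15 K and an ideal gas at 1 atm for every molecule; from two separated molecules a barrier in free energy also counts the free motion that is lost when the two move as one at the saddle point, which the electronic energy leaves out.

In electronic energy one finds a barrier of 17.5 kcal/mol for the tert-butoxy member and of 13.6 kcal/mol for the dimethoxymethyl member; the gap is 3.9 kcal/mol, and the lower barrier is the dimethoxymethyl member's.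

The tert-butoxy member comes to a barrier of 31.4 kcal/mol in free energy, the dimethoxymethyl member to one of 28.8 kcal/mol; between the two lies a gap of 2.6 kcal/mol, the dimethoxymethyl member being the lower.

With the change of the kind of energy the tert-butoxy member's barrier moves by +13.9 kcal/mol and the dimethoxymethyl member's by +15.2 kcal/mol; the gap, the dimethoxymethyl member's barrier less the tert-butoxy member's, goes from -3.9 kcal/mol to -2.6 kcal/mol: a move of 1.3 kcal/mol.

Among 144 counted pairs that 164 reactions of the class form, 13.8 kcal/mol is the median size of a barrier's move and 0.6 kcal/mol that of a gap's; eight of ten gaps move by 0.9 kcal/mol or less; taken over the 120 pairs whose gap is called in electronic energy: the same order in free energy in 116, the other order in none, too close to call in 4; this pair is among those counted.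

For a further pair of this class, what the gap is in electronic energy serves as the estimate in free energy, and eight of ten stay within 0.9 kcal/mol of that; a single barrier is another matter: its median move, 13.8 kcal/mol, is at least twice the gap's, 0.6 kcal/mol; none of these numbers says how accurate the harmonic treatment is.

This pair's own move of the gap, 1.3 kcal/mol, lies beyond the 0.9 kcal/mol that covers eight cases of ten; the dimethoxymethyl member has the lower barrier in electronic energy and in free energy alike: the order holds.

How often such an estimate holds was counted on some computed cases of the class; for further cases it may hold less often.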